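`Fc1ccc([C:2]#[N+:4][CH2-:1])cc1.C/[CH:6]=[CH:3]\C(F)(F)F`

The two reactions share one partner, `Fc1ccc([C:2]#[N+:4][CH2-:1])cc1`, a chain of C1, N4 and C2 with a fluorinated benzene ring on C2, a formal negative charge on the methylene end C1 and a formal positive charge on N4. The other partner is an alkene with its double bond between C3 and C6: `C/[CH:6]=[CH:3]\C(F)(F)F` in the trifluoromethyl member and `C/[CH:6]=[CH:3]\CC#N` in the cyanomethyl member. C6 carries a methyl group in both. C3 carries the group that varies: a trifluoromethyl group in the one member, and in the other a cyanomethyl group, where a methylene unit stands between C3 and the cyano group. As drawn, the trifluoromethyl member runs `Fc1ccc([C:2]#[N+:4][CH2-:1])cc1.C/[CH:6]=[CH:3]\C(F)(F)F>>C[C@H:6]1[CH2:1][N:4]=[C:2](c2ccc(F)cc2)[C@H:3]1C(F)(F)F`. C2-C3 forms, C1-C6 forms, C2-N4 drops from a triple to a double bond, and C3-C6 drops to a single bond. The product holds a five-membered ring. The varied group therefore stands directly on an atom that gains a bond, and the methyl-bearing carbon C6, which gains the other new bond, is its neighbour.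

How high is the barrier in each member? At the transition state, how far has the bond at the substituted carbon come, and how far the bond at its neighbour? What charge sits on each alkene carbon?

For the energies, unless the sentence names something else, read every energy as electronic energy at ωB97M-V/def2-TZVP on geometries from B3LYP-D3(BJ)/def2-SVP in the gas phase and every barrier as measured from the separated molecules. For the barrier itself, going from the trifluoromethyl member to the cyanomethyl member raises the barrier in electronic energy above the separated molecules at ωB97M-V/def2-TZVP//B3LYP-D3(BJ)/def2-SVP in the gas phase by 2.3 kcal/mol, from 3.4 kcal/mol to 5.7 kcal/mol.

At the two transition states, the charges are IAO charges and the bond orders are of Wiberg's kind, in the IAO basis, at B3LYP-D3(BJ)/def2-SVP. As for the position on the path, the transition state is early in both members. The bond at C3 is the one to look at, then the bond at C6, along with the charges on the atoms they join, C2 and C1: the two members are about the same in the share of its change in bond order that C2-C3 has made, the share of its change in bond order that C1-C6 has made, the charge on C2 and the charge on C1, all at the transition state. Within the cyanomethyl member, C1-C6 and C2-C3 are about equally far along at the transition state of the cyanomethyl member.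

Two charges remain, those on the alkene carbons. For the carbon that carries the varied group, the charge on C3 at the transition state of the cyanomethyl member, -0.16 e, is more positive than that at the transition state of the trifluoromethyl member, -0.24 e. At its neighbour, the carbon with the methyl group, the charge on C6 at the transition state of the cyanomethyl member, -0.15 e, is more negative than that at the transition state of the trifluoromethyl member, -0.12 e.

Where does the step end, once the ring has closed? For the two products, the reaction energy in electronic energy between the separate, relaxed molecules of the two sides at ωB97M-V/def2-TZVP//B3LYP-D3(BJ)/def2-SVP in the gas phase for the trifluoromethyl member, -77.7 kcal/mol, and that for the cyanomethyl member, -77.5 kcal/mol, are about the same.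

How far does the difference in barrier hang on the level of theory? A final look goes to the level used for the geometries, where the barrier in electronic energy above the separated molecules at B3LYP-D3(BJ)/def2-SVP in the gas phase for the cyanomethyl member, 2.0 kcal/mol, is higher than that for the trifluoromethyl member, -1.4 kcal/mol.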